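Let us put the two structures on the board and begin where the forecaster began. On seeing them, the forecaster pictured a hydrogen handed from one carbon to another over an oxygen bridge, with the ring opening as part of the same event.

What can we read off the drawings ourselves? The reactant is `[H]/N=C1/C/[C:7](=N/[H])[O:8][CH:5]1C`, a ring of five atoms in which O8 sits between C5 and C7. C5 carries a methyl group and H5. C7 carries an imine nitrogen. The product is `[H]/N=C(/C/[CH:7]=N/[H])[C:5](C)=[O:8]`, an open chain. Between the two pictures C5-H5 breaks, C7-H5 forms and C7-O8 breaks, and C5-O8 rises to a double bond. The reacting atoms C5, H5, C7 and O8 make a ring of four atoms at the transition state.

Now the reasoning toward the barrier. The forecaster argued that a four-membered arrangement is awkward for a hydrogen shift. It reasoned that the hydrogen would have to bridge two carbons at a bent angle, and that the carbon-oxygen bond would have to stretch as well. That should cost a good deal of energy, the forecaster thought. Against this cost the forecaster reasoned that the lone pairs on the oxygen would push the hydrogen off its carbon and would support the carbonyl group as it develops. The forecaster judged the imine carbon to be an adequate place for the hydrogen to land. It thought that opening the five-membered ring would give some further help. The forecaster weighed these aids against the cost of the geometry and expected the barrier to come out between the two influences.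

On the geometry, the forecaster reasoned that a hydrogen handed between two carbons of like character would sit about equally distant from both. The forecaster assumed that the carbon-oxygen bond would also be stretched at the top, so it expected a central transition state, with the two carbon-hydrogen distances close to one another.

That is the forecast. Before we write any number next to it, we say where the numbers come from.

The saddle point and the energies are the RGD1 data set's: electronic energies at B3LYP-D3/TZVP in the gas phase, each side as the set optimised it. The set assigned the saddle point to this reaction with a trained classifier and reports no path followed from it at a DFT level. Bond orders (Wiberg, IAO basis) and IAO charges are ours, at B3LYP-D3(BJ)/def2-SVP on the set's geometries.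

We look at the four-membered ring at the saddle point. The calculation gives 1.76 Å for C7-H5 and 1.26 Å for C5-H5 and 2.36 Å for C7-O8 at the transition state. On the two bonds to the hydrogen: C5-H5 at the transition state, 1.26 Å, is shorter than C7-H5, 1.76 Å. The bond orders that go with these contacts are a C7-H5 bond order of 0.20 at the transition state, a C5-H5 bond order of 0.62 and a C7-O8 bond order of 0.22. For the bond that becomes the carbonyl group the calculation gives a C5-O8 bond order of 1.28.

How far has each bond come? On the hydrogen's two bonds: C7-H5 has made 21% of its change in bond order, and C5-H5 has made 32% of its change in bond order. On the ring bond to oxygen: C7-O8 has made 78% of its change in bond order. Setting the oxygen bond beside the old bond to hydrogen: C7-O8 is further along than C5-H5 at the transition state. As an average, the three forming and breaking bonds have made 44% of their change in bond order on average at the transition state.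

The charges tell us what kind of hydrogen this is. The calculation gives H5 with a charge of 0.00 e, and beside it O8 with a charge of -0.62 e. The two carbons appear as C5 with a charge of 0.20 e and C7 with a charge of 0.32 e.

Then the energies. The calculation gives an 82.5 kcal/mol barrier above the reactant. Between the two sides it gives a reaction energy of 10.9 kcal/mol. For the way back it gives a 71.6 kcal/mol reverse barrier above the product.

Now we go down the board item by item. On the new bond to hydrogen: the blind forecast of 1.40 Å for C7-H5 at the transition state was 0.36 Å too short. On the old bond to hydrogen: the forecast of 1.38 Å for C5-H5 was 0.12 Å too long, which counts as a hit. On the position of the saddle point: the blind forecast that the transition state would be central holds: the saddle point is central. On the height: the blind forecast of 45.0 kcal/mol for the barrier was 37.5 kcal/mol too low.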